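Seeing `C/[N+:6]([CH2-:4])=[CH:5]\[C:1](C)=O.COB(OC)[C:2]#[CH:7]>>COB(OC)[C:2]1=[CH:7][CH2:4][N:6](C)[C@@H:5]1[C:1](C)=O`, the forecaster pictured the unsubstituted carbon C4 as the most nucleophilic atom on the board and C7 as its target.

The step drawn here, read from left to right, is a 1,3-dipolar cycloaddition of an azomethine ylide to an alkyne.

Partner A is `[CH2-:4]/[N+:6](C)=[CH:5]/[C:1](C)=O`, which bears C1, C4, C5 and N6, and partner B is `[CH:7]#[C:2]B(OC)OC`, which bears C2 and C7.

Let us read the drawing slowly. N6 carries the formal positive charge and a methyl group, C4 is a methylene end with the formal negative charge, and C5 holds the acetyl group through C1. On the other side, C2 carries the boron with its two methoxy groups, and C7 carries one hydrogen. Two bonds form, C5-C2 and C4-C7. The product has a five-membered ring with one nitrogen in it.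

Now back to the forecaster's line of thought. The forecaster reasoned that the empty orbital on boron would pull density out of the alkyne. It reasoned that this would make C7 the site of attack. The forecaster argued that the acetyl group should pull density from C5 and that C5 would be the weaker nucleophile. It expected the bond from C5 to C2 to trail, with C4-C7 clearly the shorter of the two. The forecaster assumed that the acetyl group would hold the barrier somewhat above that of a plain ylide. It judged that the saddle point would come early on the path. The forecaster concluded with a figure for the barrier and one for each forming bond.

So let us open the calculation. We are looking at the transition state in which the acetyl carbonyl group is s-cis to the reacting C5-N6 double bond, and this saddle point carries a single imaginary frequency of 322i cm-1. In that mode, of the stretching of the two forming bonds in the imaginary mode, C4-C7 makes up 91%.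

We begin at the terminal carbon of the alkyne, where the optimised structure has C4-C7 measuring 2.21 Å at the transition state. The forecast of 2.25 Å for C4-C7 is 0.04 Å longer than the calculated value and counts as a hit.

Over at the boron-bearing carbon we find C5-C2 measuring 2.71 Å. The forecast of 2.50 Å for C5-C2 is 0.21 Å shorter than the calculated value.

For comparison, the closed ring carries C4-C7 measuring 1.50 Å at the product end of the path and C5-C2 measuring 1.53 Å.

We turn to energies, and unless the sentence names something else, read every energy as electronic energy at M06-2X/def2-TZVP on geometries from B3LYP-D3(BJ)/def2-SVP in the gas phase and every barrier as measured from the separated molecules. What does it cost to bend the two partners into the saddle geometry? The electronic distortion energy of partner A at B3LYP-D3(BJ)/def2-SVP in the gas phase, 6.3 kcal/mol, and that of partner B, 5.8 kcal/mol, are about the same. Set against that stands an electronic interaction energy of -19.4 kcal/mol between the two distorted partners at the transition state at B3LYP-D3(BJ)/def2-SVP in the gas phase.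

Now the height of the saddle itself. From the bound pair, the calculation gives a barrier that comes to 6.9 kcal/mol above the complex of the two partners, in electronic energy at M06-2X/def2-TZVP//B3LYP-D3(BJ)/def2-SVP in the gas phase. For the step as a whole we have a barrier that comes to -2.0 kcal/mol above the separated molecules, in electronic energy at M06-2X/def2-TZVP//B3LYP-D3(BJ)/def2-SVP in the gas phase. The blind forecast of 12.0 kcal/mol for the barrier in electronic energy above the separated molecules at M06-2X/def2-TZVP//B3LYP-D3(BJ)/def2-SVP in the gas phase lies 14.0 kcal/mol over the calculated value.

The separated molecules first bind to a complex that lies 8.9 kcal/mol below them; the saddle point lies above that complex and below the separated molecules: hence the minus sign.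

Carrying the path on to the ring, we reach a -64.4 kcal/mol reaction energy between the separate, relaxed molecules of the two sides, in electronic energy at M06-2X/def2-TZVP//B3LYP-D3(BJ)/def2-SVP in the gas phase.

Let us look at the electrons, beginning with the frontier orbitals: the gap from the HOMO of partner A to the LUMO of partner B at B3LYP-D3(BJ)/def2-SVP, 4.8 eV, is smaller than the gap from the HOMO of partner B to the LUMO of partner A at B3LYP-D3(BJ)/def2-SVP, 6.2 eV. For what comes now, the charges are IAO charges and the bond orders are of Wiberg's kind, in the IAO basis, at B3LYP-D3(BJ)/def2-SVP. Across the gap between the two molecules, partner A has given up 0.14 e of charge at the transition state, and partner B has taken up 0.14 e of charge at the transition state.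

One question remains on the board: how far along the path does this saddle point stand? Along the path the bonds change in one stage. The forming bonds show a C4-C7 bond order of 0.32 at the transition state and a C5-C2 bond order of 0.14. The framework around them shows a C2-C7 bond order of 2.56, a C5-C1 bond order of 1.17 and a C4-N6 bond order of 1.37. In terms of progress, C4-C7 stands at 29% of its change in bond order, and C5-C2 stands at 13% of its change in bond order. The two forming bonds have made 21% of their change in bond order on average. The blind forecast that the transition state would be early holds: the saddle point is early.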